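The ring of atoms in which the bonds change is built from the two molecules of the step `C[C:2]([CH:3]=[CH2:8])=[CH2:6].O=C[C:9](F)=[CH2:4]>>C[C:2]1=[CH:3][CH2:8][CH2:4][C@@:9](F)(C=O)[CH2:6]1`. At the saddle point the reacting atoms form a ring of six: C2, C3, C8, C4, C9 and C6. The step drawn here, read from left to right, is a Diels-Alder reaction. One molecule, `[CH2:8]=[CH:3][C:2](=[CH2:6])C`, carries a methyl group on C2 and has its double bonds at C2-C6 and C8-C3, linked through the single bond C3-C2. The other, `[CH2:4]=[C:9](F)C=O`, has the double bond C4-C9, and C9 bears fluorine and the formyl group. Two bonds form, C8-C4 and C6-C9. C8-C3, C2-C6 and C4-C9 each drop to a single bond, and C3-C2 rises to a double bond. The product `C[C:2]1=[CH:3][CH2:8][CH2:4][C@@:9](F)(C=O)[CH2:6]1` is drawn as a ring of six carbon atoms, with the methyl group still on C2 and fluorine and the formyl group on C9. The transition state is exo, with the formyl group as reference group, and s-cis.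

The saddle point and the minima on both sides were optimised at B3LYP-D3(BJ)/def2-SVP in the gas phase, and every other level here is a single point on those structures. How high does the saddle point lie above the two separated molecules, what reaction energy belongs to the step, and how far do these numbers differ from level to level? The level is B3LYP-D3(BJ)/def2-SVP in the gas phase, the energies are given in electronic energy and a barrier is counted from the separated molecules, unless something else is named. For the saddle point the calculation finds a barrier that comes to 10.4 kcal/mol above the separated molecules, in electronic energy at B3LYP-D3(BJ)/def2-SVP in the gas phase. The two sides of the step are linked by a -48.2 kcal/mol reaction energy between the separate, relaxed molecules of the two sides, in electronic energy at B3LYP-D3(BJ)/def2-SVP in the gas phase.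

Two single-point levels keep the basis set of the optimisation. What do they assign to this saddle point? The first yields a barrier that comes to 8.6 kcal/mol above the separated molecules, in electronic energy at PBE0-D3(BJ)/def2-SVP//B3LYP-D3(BJ)/def2-SVP in the gas phase. For the step as a whole it returns a -58.1 kcal/mol reaction energy between the separate, relaxed molecules of the two sides, in electronic energy at PBE0-D3(BJ)/def2-SVP//B3LYP-D3(BJ)/def2-SVP in the gas phase. Going from B3LYP-D3(BJ)/def2-SVP to PBE0-D3(BJ)/def2-SVP//B3LYP-D3(BJ)/def2-SVP, in electronic energy in the gas phase, lowers the barrier, counted from the separated molecules, by 1.8 kcal/mol. The second brings a barrier that comes to 15.1 kcal/mol above the separated molecules, in electronic energy at ωB97X-D/def2-SVP//B3LYP-D3(BJ)/def2-SVP in the gas phase. The step then carries a -55.5 kcal/mol reaction energy between the separate, relaxed molecules of the two sides, in electronic energy at ωB97X-D/def2-SVP//B3LYP-D3(BJ)/def2-SVP in the gas phase. Going from B3LYP-D3(BJ)/def2-SVP to ωB97X-D/def2-SVP//B3LYP-D3(BJ)/def2-SVP, in electronic energy in the gas phase, raises the barrier, counted from the separated molecules, by 4.7 kcal/mol.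

Two levels remain, each with a basis set of its own. What do the same structures give there? Next stands a barrier that comes to 15.1 kcal/mol above the separated molecules, in electronic energy at M06-2X/6-311+G(d,p)//B3LYP-D3(BJ)/def2-SVP in the gas phase. The two sides are linked there by a -50.3 kcal/mol reaction energy between the separate, relaxed molecules of the two sides, in electronic energy at M06-2X/6-311+G(d,p)//B3LYP-D3(BJ)/def2-SVP in the gas phase. Going from B3LYP-D3(BJ)/def2-SVP to M06-2X/6-311+G(d,p)//B3LYP-D3(BJ)/def2-SVP, in electronic energy in the gas phase, raises the barrier, counted from the separated molecules, by 4.7 kcal/mol. Last comes a barrier that comes to 18.1 kcal/mol above the separated molecules, in electronic energy at ωB97M-V/def2-TZVP//B3LYP-D3(BJ)/def2-SVP in the gas phase. To the step this level assigns a -50.1 kcal/mol reaction energy between the separate, relaxed molecules of the two sides, in electronic energy at ωB97M-V/def2-TZVP//B3LYP-D3(BJ)/def2-SVP in the gas phase. Going from B3LYP-D3(BJ)/def2-SVP to ωB97M-V/def2-TZVP//B3LYP-D3(BJ)/def2-SVP, in electronic energy in the gas phase, raises the barrier, counted from the separated molecules, by 7.7 kcal/mol.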